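How high is the barrier when this ring moves? We put the molecule on the board: `[O:2]1[CH2:7][CH2:3][N:8]([CH2:1][CH2:4]1)[C:5](=S)[NH:6]c1c(C(=O)O)c(-c2ccccc2)cs1`. We read the moving part first: C1, C4, O2, C7, C3 and N8 form a six-membered ring, with O2 across from N8. N8 is bonded to C5, which carries a doubly bonded sulfur and N6, and N6 leads on to a thiophene ring bearing an acid group and a phenyl ring. No bond forms or breaks: this is a morpholine ring leaving its chair. We take every number on this board from a single calculation. OrbMol v2 (a neural network potential) yielded coordinates and energies.

The forecaster took the ordinary chair-to-twist-boat passage of a cyclohexane-like ring as the natural reference. O2 in place of a methylene was thought to remove some eclipsing of hydrogens and soften the torsions, while the shorter carbon-oxygen bonds tightened the ring and pushed the end point slightly up. N8 seemed the more important change: conjugated into the thiocarbonyl at C5, it was nearly planar, had no inversion to consider, and held the ring torsions somewhat open, which cheapened the climb. Strain between the sulfur or N6 side and the methylenes C1 and C3 was expected to ease partly in twisted shapes, helping the end point a little. The thiophene, phenyl and acid groups were set aside as spectators, and the internal hydrogen bond near N6 was judged untouched by the motion. The forecaster therefore placed the barrier a little under that of the cyclohexane-like reference and left the end point well above the chair.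

Now we turn to the calculation and begin with the geometry. From the chair the ring passes to a twist-boat. The potential was trained to match ωB97M-V with def2-TZVPD. We follow the ring atoms and N8 along the path. The ring's puckering amplitude reads 0.61 Å at the top, against 0.56 Å in the chair and 0.72 Å in the twist-boat. The total of the bond angles around N8 is about 355° in the chair, 360° at the top and about 360° in the twist-boat. The twist about C5-N8 (zero when flat) is about 10° at the top. Next we write the energies beside the geometry. Barriers count from the starting minimum, in gas-phase electronic energy, except where stated. The path passes through a saddle point 5.8 kcal/mol above the start in electronic energy. The path was traced from a single starting conformer. We add to the board a barrier of 6.0 kcal/mol in free energy at 298 K, low modes treated after Grimme. The end lies 2.3 kcal/mol above the start in electronic energy. In free energy at 298 K, end minus start is 1.9 kcal/mol. The last entry in this column is a barrier of 3.5 kcal/mol in electronic energy for the way back. Now we set the forecast beside these values. The guess for the barrier in electronic energy, 9.8 kcal/mol, came out 4.0 kcal/mol too high. For the end minus the start in electronic energy the guess was 6.0 kcal/mol, 3.7 kcal/mol too high. The step ends before the other chair, which was not computed.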